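Put yourself where the forecaster stood. It had the structures, the bonds that change, the level, the medium and the question, and it had no number of the calculation. You get the same view of the reaction: `CC(=O)[N-:8][N+:4](C)=[CH2:5].Fc1cc(F)cc([C:3]#[CH:2])c1>>CC(=O)[N:8]1[N:4](C)[CH2:5][C:3](c2cc(F)cc(F)c2)=[CH:2]1`. As drawn, from left to right, this step is a 1,3-dipolar cycloaddition of an azomethine imine to an alkyne. Partner A is `[CH2:5]=[N+:4](C)[N-:8]C(C)=O`, which bears N4, C5 and N8, and partner B is `[CH:2]#[C:3]c1cc(F)cc(F)c1`, which bears C2 and C3.

What can you read off the drawing? N8 carries the acetyl group and a formal negative charge. N4 carries a methyl group and a formal positive charge, and it is double-bonded to the methylene carbon C5. In partner B, C2 is the terminal alkyne carbon, and C3 bears the aryl ring with its two fluorine atoms. Two bonds form, C5-C3 and N8-C2. C5-N4 drops to a single bond, and C3-C2 drops from a triple to a double bond. The product holds a five-membered ring with both nitrogens in it.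

So what would someone expect from this alone? The forecaster reasoned that N8 would be the nucleophilic end of partner A, with C5 as its electrophilic carbon end. The forecaster argued that the aryl group on C3 would slow the approach of C5. It expected C5-C3 to stay longer than N8-C2 at the transition state. The forecaster pictured an early transition state with both forming bonds still long. It guessed a figure for each of those two lengths.

How high should the climb be? The forecaster reasoned that an alkyne would react less readily than an alkene toward such a dipole. It reasoned that the acetyl group would also dampen the nucleophilicity of N8. The cost of bringing two molecules together should come on top in the free energy. From all this the forecaster guessed a figure for the barrier.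

Now to the calculation, and the climb comes first. What follows is free energy (harmonic, 1 M) at ωB97M-V/def2-TZVP on geometries from B3LYP-D3(BJ)/def2-SVP in the gas phase, with each barrier counted from the separated molecules, wherever nothing else is named. In the calculation, the two partners face a 23.0 kcal/mol barrier above the separated molecules, in free energy (harmonic, 1 M) at ωB97M-V/def2-TZVP//B3LYP-D3(BJ)/def2-SVP in the gas phase. The blind forecast of 23.0 kcal/mol for the barrier in free energy (harmonic, 1 M) above the separated molecules at ωB97M-V/def2-TZVP//B3LYP-D3(BJ)/def2-SVP in the gas phase turned out exactly right, which counts as a hit. And the step as a whole? The calculation arrives at a -49.0 kcal/mol reaction energy between the separate, relaxed molecules of the two sides, in free energy (harmonic, 1 M) at ωB97M-V/def2-TZVP//B3LYP-D3(BJ)/def2-SVP in the gas phase. What does the path look like between those ends? The path has a single stage, and along the path N8-C2 and C5-C3 change together.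

Next comes the saddle point itself, starting with the carbon-carbon bond. The optimised structure has C5-C3 at 2.39 Å at the transition state. The forecast of 2.30 Å for C5-C3 turned out 0.09 Å too short, which counts as a hit. Turn to the nitrogen-carbon bond, and there you find N8-C2 at 2.14 Å. The forecast of 2.20 Å for N8-C2 turned out 0.06 Å too long, which counts as a hit. For comparison, the closed ring has C5-C3 at 1.52 Å at the product end of the path and N8-C2 at 1.39 Å.

Two terms need fixing now: by bond order is meant the Wiberg bond order in the IAO basis, by charge the IAO charge, at B3LYP-D3(BJ)/def2-SVP. With those terms in hand, the saddle point has a C5-C3 bond order of 0.23 at the transition state and an N8-C2 bond order of 0.32. Of the bonds the partners bring along, you read a C5-N4 bond order of 1.48 and a C3-C2 bond order of 2.48. What about charge between the partners? Partner A has given up 0.12 e of charge at the transition state, and partner B has taken up 0.12 e of charge at the transition state.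

One last question: how far has the step come at this point? C5-C3 stands at 22% of its change in bond order at the transition state, and N8-C2 stands at 27% of its change in bond order. The two forming bonds have made 25% of their change in bond order on average. The blind forecast that the transition state would be early holds: the saddle point is early.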